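`O=[CH:4][N:7](O)[CH2:3][CH3:5]`

The nitrogen N7 of the formamide `[CH3:5][CH2:3][N:7](O)[CH:4]=O` carries three groups: the formyl carbon C4 with its carbonyl oxygen and one hydrogen, a hydroxyl group, and the methylene carbon C3 of an ethyl group, whose other carbon is the methyl carbon C5. The step as drawn is `O=[CH:4][N:7](O)[CH2:3][CH3:5]>>O[N:7]=[CH2:3].O=[CH:4][CH3:5]`. In this step a carbon-carbon bond forms, a carbon-carbon bond breaks, a carbon-nitrogen bond breaks and a carbon-nitrogen single bond becomes a double bond; the steps of its class, steps that start from one molecule, taken from two public data sets and computed anew, all share this pattern of bonds between the same elements. The class takes in which changing bonds share an atom and leaves out all else in a structure; in size the members go up to 10 non-hydrogen atoms. The starting material is a single open-chain molecule, and its reacting atoms lie in a row: C5 on C3, C3 on N7, N7 on C4. C3 bears two hydrogens besides these links, and C5 bears three. All three links in that row are bonds that change: C3-C5 breaks, N7-C4 breaks, and C3-N7 rises to a double bond. The two ends of the row, C5 and C4, are joined by the new bond C5-C4. At the saddle point the reacting atoms form a ring of four atoms. Two molecules come out of the step. One is formaldehyde oxime `[CH2:3]=[N:7]O`, with a methylene end on N7. The other is acetaldehyde `[CH3:5][CH:4]=O`, in which the carbonyl carbon C4 now bears the methyl carbon C5 in place of nitrogen. Electronic energies in the gas phase, barriers from the minimum at the reactant end of the path; both levels on geometries from B3LYP-D3(BJ)/def2-SVP. The barrier of this step: 98.9 kcal/mol at B3LYP-D3(BJ)/def2-SVP; 97.4 kcal/mol at ωB97M-V/def2-TZVP; the move, -1.5 kcal/mol. Its class, 162 steps computed alike, has a median of +2.0 kcal/mol for that change, with eight of ten from -2.4 kcal/mol to +4.5 kcal/mol: this step lies inside that span. Here the allowance outweighs the class's median move, +2.0 kcal/mol; for a next step of this class computed alike, add the class's median to its barrier at B3LYP-D3(BJ)/def2-SVP and allow 4.4 kcal/mol either way for the barrier at ωB97M-V/def2-TZVP: eight of ten or more of the counted steps lay inside. Taken as it is, this step's barrier at B3LYP-D3(BJ)/def2-SVP misses the one at ωB97M-V/def2-TZVP by 1.5 kcal/mol; adding the median gives 100.9 kcal/mol and leaves 3.5 kcal/mol: within the allowance; here the barrier at B3LYP-D3(BJ)/def2-SVP taken as it is lies nearer than the sum. This step is itself among the 162 steps counted.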